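Given `C[N-:1][N+:7]#[C:9]C(F)(F)F.CCOC[C:4]#[CH:3]>>CCOC[c:4]1[c:9](C(F)(F)F)[n:7][n:1](C)[cH:3]1`, the forecaster thought of a five-membered ring closing across the triple bond of the alkyne. The step drawn here, read from left to right, is a 1,3-dipolar cycloaddition of a nitrile imine to an alkyne. Partner A is `C[N-:1][N+:7]#[C:9]C(F)(F)F`, which bears N1, N7 and C9, and partner B is `[CH:3]#[C:4]COCC`, which bears C3 and C4.

The drawing of partner A shows a chain of N1, N7 and C9, with a formal negative charge on N1, a formal positive charge on N7 and a triple bond between N7 and C9. The methyl group stands on N1, and the trifluoromethyl group stands on C9. In partner B a triple bond joins C3 to C4; C3 carries the terminal hydrogen, and the ethoxymethyl group stands on C4. Two bonds must form, C9-C4 and N1-C3. The ring of the product has five atoms, joined in the sequence N1, N7, C9, C4, C3.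

The forecaster reasoned that no bond would be fully broken, only reorganized, and that the step would release a great deal of energy. The forecaster concluded that the saddle point should sit early, with both new bonds still long. The forecaster argued that the trifluoromethyl group should draw electron density from C9 and make it the electrophilic end of the dipole. It reasoned that the carbon-carbon distance at the saddle point should therefore be the shorter of the two. The forecaster judged C3 to be the more electron-rich end of the alkyne, so the pairing of C9 with C4 should work against polarity. It expected the ethoxymethyl group to press against the trifluoromethyl group beside the forming bond. It reasoned that both effects should add to the barrier, while nitrile imines should stay reactive dipoles.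

The calculation locates a saddle point with a single imaginary frequency of 293i cm-1. The path runs in one stage. How long are the two forming bonds at that point? The carbon-carbon contact comes out with C9-C4 measuring 2.36 Å at the transition state. The forecast of 2.22 Å for C9-C4 turned out 0.14 Å too short, which counts as a hit. The nitrogen-carbon contact has N1-C3 measuring 2.43 Å. The forecast of 2.40 Å for N1-C3 turned out 0.03 Å too short, which counts as a hit. For scale, the end of the path supplies C9-C4 measuring 1.42 Å at the product end of the path and N1-C3 measuring 1.36 Å.

How far have the bonds come? Here the bond orders are of Wiberg's kind, in the IAO basis and the charges are IAO charges, at B3LYP-D3(BJ)/def2-SVP. The optimised structure has C9-C4 with a bond order of 0.21 at the transition state and N1-C3 with a bond order of 0.19. Within the partners it has N7-N1 with a bond order of 1.55, C9-N7 with a bond order of 2.02 and C4-C3 with a bond order of 2.64. On average the two forming bonds stand at 15% of their change in bond order. The blind forecast that the transition state would be early holds: this is an early transition state.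

How do the frontier orbitals of the two partners line up? Partner A has the HOMO of partner A at -7.0 eV at B3LYP-D3(BJ)/def2-SVP and the LUMO of partner A at -1.4 eV at B3LYP-D3(BJ)/def2-SVP. Partner B has the HOMO of partner B at -7.3 eV at B3LYP-D3(BJ)/def2-SVP and the LUMO of partner B at 0.6 eV at B3LYP-D3(BJ)/def2-SVP. The gap from the HOMO of partner A to the LUMO of partner B at B3LYP-D3(BJ)/def2-SVP, 7.6 eV, is larger than the gap from the HOMO of partner B to the LUMO of partner A at B3LYP-D3(BJ)/def2-SVP, 5.9 eV.

The energies come next, and for them the level is M06-2X/def2-TZVP//B3LYP-D3(BJ)/def2-SVP in the gas phase, the energies are given in electronic energy and a barrier is counted from the separated molecules, unless something else is named. What does it cost to bring the partners into their saddle-point shapes? The electronic distortion energy of partner B at B3LYP-D3(BJ)/def2-SVP in the gas phase, 5.4 kcal/mol, is smaller than that of partner A, 9.8 kcal/mol. Opposite that cost stands an electronic interaction energy of -11.9 kcal/mol between the two distorted partners at the transition state at B3LYP-D3(BJ)/def2-SVP in the gas phase. Over the whole step the calculation arrives at a reaction energy that comes to -115.5 kcal/mol between the separate, relaxed molecules of the two sides, in electronic energy at M06-2X/def2-TZVP//B3LYP-D3(BJ)/def2-SVP in the gas phase. And how high is the barrier? With the saddle point and the minima on both sides kept as optimised at B3LYP-D3(BJ)/def2-SVP, the barrier in electronic energy above the separated molecules in the gas phase comes to 3.4 kcal/mol at B3LYP-D3(BJ)/def2-SVP, 7.0 kcal/mol at B3LYP-D3(BJ)/def2-TZVP, 5.7 kcal/mol at M06-2X/6-31G(d), 7.8 kcal/mol at ωB97X-D/6-311+G(d,p) and 9.9 kcal/mol at M06-2X/def2-TZVP. The blind forecast of 14.0 kcal/mol for the barrier in electronic energy above the separated molecules at M06-2X/def2-TZVP//B3LYP-D3(BJ)/def2-SVP in the gas phase turned out 4.1 kcal/mol too high.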